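`C[C:1](C)=[S+:5][O-:8].FC(F)[C:6]#[CH:2]>>C[C:1]1(C)[S:5][O:8][C:6](C(F)F)=[CH:2]1`

`C[C:1](C)=[S+:5][O-:8].FC(F)(F)c1ccc([C:6]#[CH:2])cc1>>C[C:1]1(C)[S:5][O:8][C:6](c2ccc(C(F)(F)F)cc2)=[CH:2]1`

Read from left to right, both reactions drawn here are of one class: each is a 1,3-dipolar cycloaddition of a sulfine (a thiocarbonyl oxide) to an alkyne.

The two reactions differ in one group, the substituent on C6: the difluoromethyl member carries a difluoromethyl group there, and the 4-(trifluoromethyl)phenyl member carries a 4-(trifluoromethyl)phenyl group. In the difluoromethyl member, C6 is bonded to a carbon bearing two fluorine atoms and one hydrogen atom. In the 4-(trifluoromethyl)phenyl member, C6 is bonded to a carbon of a benzene ring, and a trifluoromethyl group stands at the ring position opposite that carbon. The sulfine is common to both members: C1 bears two methyl groups and is double-bonded to S5, which bears a positive formal charge and is singly bonded to O8, which bears a negative one. Each alkyne is terminal, with a triple bond C2-C6 and a hydrogen atom on C2. In both members two bonds form: C1-C2 and O8-C6. The varied group therefore stands directly on a reacting atom, C6, which is one end of the new bond O8-C6. C1-S5 drops to a single bond, C2-C6 drops to a double bond, and S5-O8 is drawn as a single bond on both sides. Each product is a neutral five-membered ring of C1, S5, O8, C6 and C2, with the two methyl groups on C1 and the varied group on C6.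

The numbers compared are electronic energies in the gas phase; which barrier is the lower is said only for gaps over 1.0 kcal/mol; the two barriers have one kind of zero: the separated molecules; both levels are asked on one set of geometries, optimised at B3LYP-D3(BJ)/def2-SVP.

At B3LYP-D3(BJ)/def2-SVP the calculation gives 11.6 kcal/mol for the difluoromethyl member and 12.8 kcal/mol for the 4-(trifluoromethyl)phenyl member; the gap is 1.2 kcal/mol, and the lower barrier is the difluoromethyl member's.

At B3LYP-D3(BJ)/def2-TZVP, the difluoromethyl member has a barrier of 19.4 kcal/mol and the 4-(trifluoromethyl)phenyl member one of 19.3 kcal/mol; the gap, 0.1 kcal/mol, is too close to call.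

From B3LYP-D3(BJ)/def2-SVP to B3LYP-D3(BJ)/def2-TZVP the difluoromethyl member's barrier moves by +7.8 kcal/mol and the 4-(trifluoromethyl)phenyl member's by +6.5 kcal/mol; with its sign, as the 4-(trifluoromethyl)phenyl member's barrier less the difluoromethyl member's, the gap reads +1.2 kcal/mol and then -0.1 kcal/mol: a move of 1.3 kcal/mol.

Among 562 counted pairs that 457 reactions of the class form, a barrier's move has a median size of 8.1 kcal/mol, a gap's move one of 0.6 kcal/mol, and eight of ten gaps move by no more than 1.0 kcal/mol; where the gap is called at B3LYP-D3(BJ)/def2-SVP, in 276 pairs, the order holds at B3LYP-D3(BJ)/def2-TZVP in 217, turns in none and is too close to call in 59; this pair is one of those counted.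

Where a further pair of the class comes in, carry the gap over from B3LYP-D3(BJ)/def2-SVP to B3LYP-D3(BJ)/def2-TZVP unchanged and allow 1.0 kcal/mol, which covers eight cases of ten; the barriers themselves move at least twice as far: 8.1 kcal/mol in the median against 0.6 kcal/mol; what is counted is how the change of level carries through a pair, not the error of either level.

The gap of this pair moves by 1.3 kcal/mol, which lies beyond the 1.0 kcal/mol of eight in ten; the difluoromethyl member has the lower barrier at B3LYP-D3(BJ)/def2-SVP; at B3LYP-D3(BJ)/def2-TZVP the two are too close to call.

How often such an estimate holds was counted on some computed cases of the class; for further cases it may hold less often.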